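Before any energy, what does the drawing itself fix? The step is `CN(C)C(=O)[C:3]1=[C:8](C)[CH2:5][S@@:7](=O)[O:2][CH2:6]1>>CN(C)C(=O)[C:3]([C:8](C)=[CH2:5])=[CH2:6].O=[S:7]=[O:2]`. In the six-membered ring, C3 carries the dimethylamide group and C8 carries a methyl group, and these two atoms share the ring double bond. C5 is a methylene group between C8 and S7, C6 is a methylene group between C3 and O2, and S7 also carries an oxygen outside the ring.

The step drawn here, read from left to right, is a retro-hetero-Diels-Alder loss of sulfur dioxide from a sultine to a diene.

What has to change on the way? C5-S7 breaks and C6-O2 breaks. C8-C3 drops to a single bond, while C5-C8, C3-C6 and O2-S7 each rise to a double bond. The reacting atoms form a ring of six atoms at the transition state, and the path is exo.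

What should the climb be, judged from the structures alone? The forecaster reasoned that the sulfur-oxygen link in the ring was weak. It reasoned that the sulfur dioxide released was very stable, and it expected the ring to give up the gas readily. And what should the balance of the step be? The forecaster reasoned that the two strong sigma bonds lost would be only partly repaid by the new pi bonds. It expected the step to be uphill in electronic energy.

Those are expectations, and a sceptic wants the figures.

What follows is electronic energy at ωB97M-V/def2-TZVP on geometries from B3LYP-D3(BJ)/def2-SVP in the gas phase, with each barrier counted from the reactant at its lowest located minimum, wherever nothing else is named.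

The calculation finds a 27.5 kcal/mol barrier in electronic energy above the reactant at its lowest located minimum at ωB97M-V/def2-TZVP//B3LYP-D3(BJ)/def2-SVP in the gas phase. On the height of this climb, the blind forecast of 26.0 kcal/mol for the barrier in electronic energy above the reactant at its lowest located minimum at ωB97M-V/def2-TZVP//B3LYP-D3(BJ)/def2-SVP in the gas phase came out 1.5 kcal/mol too low, which counts as a hit.

But which kind of energy does anyone mean on saying "the barrier"? Zero-point energy enters next, leaving a 25.7 kcal/mol barrier in electronic energy with zero-point energy above the reactant at its lowest located minimum at ωB97M-V/def2-TZVP//B3LYP-D3(BJ)/def2-SVP in the gas phase. Enthalpy brings a 25.8 kcal/mol barrier in enthalpy above the reactant at its lowest located minimum at ωB97M-V/def2-TZVP//B3LYP-D3(BJ)/def2-SVP in the gas phase. Free energy comes to a 25.6 kcal/mol barrier in free energy (harmonic, 1 atm) above the reactant at its lowest located minimum at ωB97M-V/def2-TZVP//B3LYP-D3(BJ)/def2-SVP in the gas phase.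

What of the softest vibrations? The treatment of low modes after Grimme places each vibration's entropy between that of a harmonic oscillator and that of a free rotor, closer to the rotor the softer the vibration, while zero-point energy and enthalpy stay harmonic. That treatment yields a 25.6 kcal/mol barrier in free energy (low modes after Grimme, 1 atm) above the reactant at its lowest located minimum at ωB97M-V/def2-TZVP//B3LYP-D3(BJ)/def2-SVP in the gas phase. And the standard state, the last setting to ask about? Its change yields a 25.6 kcal/mol barrier in free energy (low modes after Grimme, 1 M) above the reactant at its lowest located minimum at ωB97M-V/def2-TZVP//B3LYP-D3(BJ)/def2-SVP in the gas phase.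

Where does the step lead, once the saddle point is passed? The path has a reaction energy of 5.5 kcal/mol in electronic energy between the minima at the two ends of the path at B3LYP-D3(BJ)/def2-SVP in the gas phase. The same path has a reaction energy of 5.4 kcal/mol in electronic energy between the minima at the two ends of the path at ωB97M-V/def2-TZVP//B3LYP-D3(BJ)/def2-SVP in the gas phase. The two sides have a reaction energy of 12.7 kcal/mol in electronic energy between the separate, relaxed molecules of the two sides at ωB97M-V/def2-TZVP//B3LYP-D3(BJ)/def2-SVP in the gas phase. The blind forecast of 4.0 kcal/mol for the reaction energy in electronic energy between the separate, relaxed molecules of the two sides at ωB97M-V/def2-TZVP//B3LYP-D3(BJ)/def2-SVP in the gas phase came out 8.7 kcal/mol too low.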